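On seeing the structures, the forecaster thought of a ketene adding across a ring alkene in an uneven way. The two molecules are `O=[C:4]=[CH:2]F` and `[CH:1]1=[CH:8]CC1`, and the product `O=[C:4]1[C@@H:2](F)[C@H:1]2CC[C@@H:8]12` has a new four-membered ring fused to the four-membered ring that was already there. Two new bonds are needed: C2-C1 forms and C4-C8 forms. With atom labels the step is `O=[C:4]=[CH:2]F.C1C[CH:1]=[CH:8]1>>O=[C:4]1[C@@H:2](F)[C@H:1]2CC[C@@H:8]12`.

Which end of the ketene would bite? The forecaster reasoned that C4 would be the electrophilic carbon and that it would reach C8 well before the other contact closed. The forecaster argued that the fluorine on C2 should sharpen this electrophilic character, and that it should steady negative charge gathering on the ketene fragment. C4-C8 was therefore expected to be short at the saddle point, while C2-C1 was expected to stay long.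

How high would the climb be? The forecaster reasoned that the ring alkene should be a willing partner. It also reasoned that closing two sigma bonds into a four-membered geometry should keep the cost up. Its guessed barrier would lie below that of a plain ketene with a plain alkene.

Where on the path would the saddle point sit? The forecaster reasoned that one bond would be largely made and the other scarcely started, so that the transition state should be central.

Now to the calculation, and to names: partner A is `O=[C:4]=[CH:2]F`, which bears C2 and C4, and partner B is `[CH:1]1=[CH:8]CC1`, which bears C1 and C8.

What does the optimised saddle point look like? It is a true one, with a single imaginary frequency of 243i cm-1. The contact between the fluorine-bearing carbon and the alkene shows a C2-C1 distance of 2.61 Å at the transition state. On this contact, the forecast of 2.50 Å for C2-C1 came out 0.11 Å too short, which counts as a hit.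

How close is the carbonyl carbon to its alkene carbon? The same structure has a C4-C8 distance of 1.87 Å. The forecast of 1.90 Å for C4-C8 came out 0.03 Å too long, which counts as a hit. At the far end both contacts are ordinary single bonds, with a C2-C1 distance of 1.54 Å at the product end of the path and a C4-C8 distance of 1.54 Å.

What moves in the imaginary mode? Of the stretching of the two forming bonds in the imaginary mode, C4-C8 makes up 94%.

Does charge pass between the two molecules? A word on definitions comes beforehand: bond orders are Wiberg bond orders in the IAO basis and charges are IAO charges, at B3LYP-D3(BJ)/def2-SVP. By that count, partner A has taken up 0.24 e of charge at the transition state.

What does it cost to bring the two molecules into the shapes they have at the saddle point? Here energies are needed, and barriers are counted from the separated molecules; unless something else is named they are given in electronic energy, in the gas phase, at ωB97M-V/def2-TZVP//B3LYP-D3(BJ)/def2-SVP. The split of the climb is available at the level of the geometry: the 21.1 kcal/mol of electronic energy to distort partner A, the 6.9 kcal/mol of electronic energy to distort partner B and the electronic interaction energy of -25.6 kcal/mol between them add up to the barrier of 2.4 kcal/mol in electronic energy above the separated molecules at B3LYP-D3(BJ)/def2-SVP in the gas phase.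

How high is the barrier at the level that was asked about? The single-point energies yield a barrier of 6.6 kcal/mol in electronic energy above the separated molecules at ωB97M-V/def2-TZVP//B3LYP-D3(BJ)/def2-SVP in the gas phase. Against this figure, the blind forecast of 22.0 kcal/mol for the barrier in electronic energy above the separated molecules at ωB97M-V/def2-TZVP//B3LYP-D3(BJ)/def2-SVP in the gas phase came out 15.4 kcal/mol too high. The step ends with a reaction energy in electronic energy between the separate, relaxed molecules of the two sides at ωB97M-V/def2-TZVP//B3LYP-D3(BJ)/def2-SVP in the gas phase that comes to -46.7 kcal/mol.

How far have the bonds come at the top? C4-C8 has made 49% of its change in bond order at the transition state, and C2-C1 has made 18% of its change in bond order. Over the pair, the two forming bonds have made 34% of their change in bond order on average. As to the place of the saddle point on the path, the blind forecast that the transition state would be central does not hold: this is an early transition state.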